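Take the ring of `CC(C)[C:11]1=[CH:7][CH2:4][CH:3]=[C:2](C)[CH2:8]1` and look first at what sits beside its two saturated carbons. C8 carries H8, and you find C2 with its methyl group on one side of it and C11 with its isopropyl group on the other. C4 carries H4, and its neighbours C3 and C7 bear only hydrogen. The ring has six carbons as drawn, and its two double bonds join C11 to C7 and C3 to C2. Here is the step you are going to follow: `CC(C)[C:11]1=[CH:7][CH2:4][CH:3]=[C:2](C)[CH2:8]1>>CC(C)[c:11]1[cH:7][cH:4][cH:3][c:2](C)[cH:8]1.[H][H]`. As drawn, from left to right, this step is a loss of dihydrogen from a cyclohexa-1,4-diene to an arene.

Which bonds have to change? H4-C4 breaks, C8-H8 breaks, and H4-H8 forms, all in the same step.

What would you forecast from the drawing alone? The forecaster reasoned that the methyl and isopropyl groups were remote from the new hydrogen-hydrogen bond and that they would leave the character of the step unchanged. It judged the ring nearly symmetric in electronic terms, so it expected H4-C4 and C8-H8 to break to the same extent and to change together. The forecaster reasoned that the barrier would come from one demand: the two hydrogens should reach bonding distance with both carbon-hydrogen bonds stretched and the new bond still only partly formed. The forecaster expected that point to lie roughly midway, and so it called the transition state central. It also reasoned that one coordinated motion of both bonds would give a single stage through one transition state.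

Now for the path itself, and two conventions come before any number. Unless something else is named, an energy here is an electronic energy at B3LYP-D3(BJ)/def2-SVP in the gas phase, and a barrier is counted from the minimum at the reactant end of the path. By bond order is meant the Wiberg bond order in the IAO basis, by charge the IAO charge.

How high is the top of the path? The climb comes out as a barrier in electronic energy above the minimum at the reactant end of the path at ωB97M-V/def2-TZVP//B3LYP-D3(BJ)/def2-SVP in the gas phase that comes to 50.0 kcal/mol. Beside it stands a barrier in electronic energy above the minimum at the reactant end of the path at B3LYP-D3(BJ)/def2-SVP in the gas phase that comes to 46.2 kcal/mol. The blind forecast of 46.0 kcal/mol for the barrier in electronic energy above the minimum at the reactant end of the path at B3LYP-D3(BJ)/def2-SVP in the gas phase came out 0.2 kcal/mol too low, which counts as a hit.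

Where does the transition state lie? The transition state lies at 35% of the stretch of the path in which the bonds change. The blind forecast that the transition state would be central holds: judged by how far the bond changes have come at the transition state, 48% on average (under 40% early, over 60% late), the transition state is central; the per cent of the stretch says where it lies on the way, which is another measure.

Do the two carbon-hydrogen bonds change together or one after the other? The blind forecast that the two bonds would change together along the path holds: along the path H4-C4 and C8-H8 change together.

And how many stages do you see? The forecast that the path would run in one stage holds: the path has a single stage.

Now watch H4-H8 beyond the top: at 50% of the stretch of the path in which the bonds change the electronic energy at B3LYP-D3(BJ)/def2-SVP in the gas phase is 42.9 kcal/mol above the minimum at the reactant end of the path, with H4-H8 at 0.89 Å (bond order 0.66), H4-C4 at 1.67 Å (0.25), C8-H8 at 1.66 Å (0.26). Stay with H8 and H4: at 94% of that stretch the energy is 22.4 kcal/mol, with H4-H8 at 0.77 Å (bond order 0.93), H4-C4 at 2.11 Å (0.05), C8-H8 at 2.09 Å (0.05). The point at 94% of that stretch is not the path's end: its energy stands 24.1 kcal/mol above the minimum at the product end of the path. The calculation gives a reaction energy of -1.7 kcal/mol in electronic energy between the minima at the two ends of the path at B3LYP-D3(BJ)/def2-SVP in the gas phase.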